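The bonds to be made and broken in `C[C:9]#[N+:2][CH2-:8].CN(C)C(=O)[C:1]#[N:7]>>CN(C)C(=O)[C:1]1=[N:7][CH2:8][N:2]=[C:9]1C` lie among the labelled atoms C9, C1, C8, N7 and N2. The step drawn here, read from left to right, is a 1,3-dipolar cycloaddition of a nitrile ylide to a nitrile. The ylide is a three-atom chain of C8, N2 and C9: C8 is a methylene end with a formal negative charge, N2 carries the formal positive charge, and C9, triply bonded to N2, bears a methyl group. The nitrile partner has its cyano group, C1 triply bonded to N7, on the carbonyl carbon of a dimethylamide group. Two bonds are new on the product side: C9-C1 forms between the methyl-bearing carbon of the ylide and the cyano carbon, and C8-N7 forms between the methylene end and the cyano nitrogen. No atom pair of either reactant is gone from the product, and C1-N7 drops to a double bond. The product is a neutral five-membered ring. Its ring runs C1, N7, C8, N2, C9, with N2 double-bonded to C9 and the methylene C8 between the two nitrogens. The geometries come from B3LYP-D3(BJ)/def2-SVP and stay the same at both levels; reaction energies are differences between the separate, relaxed molecules of the two sides; the energies are electronic, in the gas phase. This step's reaction energy reads -66.3 kcal/mol at B3LYP-D3(BJ)/def2-SVP and -69.3 kcal/mol at ωB97M-V/def2-TZVP, a shift of -3.0 kcal/mol. Over 39 counted steps of this class, the shift has its median at -2.9 kcal/mol; -3.7 kcal/mol to -2.3 kcal/mol holds eight of ten; among those counted, this step lies inside that span. As to a further step of the class, the estimate of the reaction energy at ωB97M-V/def2-TZVP is the value at B3LYP-D3(BJ)/def2-SVP less 2.9 kcal/mol; 0.8 kcal/mol is the margin, as far as that span reaches from the median; that margin is on the change of level alone. On this step: -66.3 kcal/mol less 2.9 kcal/mol gives -69.2 kcal/mol, where ωB97M-V/def2-TZVP gives -69.3 kcal/mol; the difference, 0.1 kcal/mol, is inside the margin.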